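`CC[C:1](C)=[N+:7]=[N-:3].C1COC(C[C:6]#[CH:2])O1`

Study notes, diazo step. On the diazo partner, C1 carries a methyl and an ethyl group, and N7 and N3 run on from it. On the alkyne partner, C2 is the terminal carbon with its hydrogen, and C6 carries a methylene group that leads to a five-membered ring with two oxygens. The reaction as drawn: `CC[C:1](C)=[N+:7]=[N-:3].C1COC(C[C:6]#[CH:2])O1>>CC[C@@:1]1(C)[N:7]=[N:3][CH:2]=[C:6]1CC1OCCO1`. The step drawn here, read from left to right, is a 1,3-dipolar cycloaddition of a diazo compound to an alkyne. C1-C6 forms and N3-C2 forms, so C1, C6, C2, N3 and N7 close into one new ring. C1-N7 drops to a single bond, and C6-C2 goes from a triple to a double bond as drawn. In the product, C1 holds the methyl, the ethyl, N7 and C6.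

The forecaster thought the two alkyl groups on C1 would push up the occupied frontier orbital of the dipole. The forecaster judged orbital matching to be modest with an alkyne that bore no activating group. The forecaster argued that joining C1 to C6 would press the side chain on C6 against the alkyl groups on C1. It reasoned that this pairing would also put the larger orbital coefficient of the dipole carbon on the less favourable alkyne terminus. The barrier should then get little help from the orbitals and should stand above that of the opposite orientation. For the reaction energy, the forecaster expected a strongly downhill step. The forecaster thought compression around the new quaternary centre would trim that drive. It reasoned that losing the stabilised diazo group would trim it as well.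

Now the height of the saddle point. Unless something else is named, barriers are counted from the separated molecules and given in electronic energy, in the gas phase, at ωB97M-V/def2-TZVP//B3LYP-D3(BJ)/def2-SVP. The calculation arrives at a barrier that comes to 11.9 kcal/mol above the separated molecules, in electronic energy at ωB97M-V/def2-TZVP//B3LYP-D3(BJ)/def2-SVP in the gas phase. The blind forecast of 24.0 kcal/mol for the barrier in electronic energy above the separated molecules at ωB97M-V/def2-TZVP//B3LYP-D3(BJ)/def2-SVP in the gas phase proved 12.1 kcal/mol too high.

Next, the kinds of energy, starting from that bare electronic value. Zero-point energy brings a barrier that comes to 13.1 kcal/mol above the separated molecules, in electronic energy with zero-point energy at ωB97M-V/def2-TZVP//B3LYP-D3(BJ)/def2-SVP in the gas phase. Enthalpy comes with a barrier that comes to 12.5 kcal/mol above the separated molecules, in enthalpy at ωB97M-V/def2-TZVP//B3LYP-D3(BJ)/def2-SVP in the gas phase. Free energy gives a barrier that comes to 26.5 kcal/mol above the separated molecules, in free energy (harmonic, 1 atm) at ωB97M-V/def2-TZVP//B3LYP-D3(BJ)/def2-SVP in the gas phase. The low-mode treatment has a barrier that comes to 27.1 kcal/mol above the separated molecules, in free energy (low modes after Grimme, 1 atm) at ωB97M-V/def2-TZVP//B3LYP-D3(BJ)/def2-SVP in the gas phase. The standard state of a free energy for dissolved species is the fixed reference concentration, the same for every species, at which that free energy is quoted, in place of a fixed gas pressure. Switching to it leads to a barrier that comes to 24.6 kcal/mol above the separated molecules, in free energy (harmonic, 1 M) at ωB97M-V/def2-TZVP//B3LYP-D3(BJ)/def2-SVP in the gas phase. With the Grimme low modes, the entry is a barrier that comes to 25.2 kcal/mol above the separated molecules, in free energy (low modes after Grimme, 1 M) at ωB97M-V/def2-TZVP//B3LYP-D3(BJ)/def2-SVP in the gas phase.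

Then the same geometries at other levels. On the geometries optimised at B3LYP-D3(BJ)/def2-SVP, the saddle point's and those of the minima on both sides, the barrier in electronic energy above the separated molecules in the gas phase comes to 8.3 kcal/mol at B3LYP-D3(BJ)/def2-SVP, 8.0 kcal/mol at PBE0-D3(BJ)/def2-SVP, 11.1 kcal/mol at ωB97X-D/def2-SVP and 11.9 kcal/mol at ωB97M-V/def2-TZVP. Two shifts go with that. Set against B3LYP-D3(BJ)/def2-SVP, PBE0-D3(BJ)/def2-SVP//B3LYP-D3(BJ)/def2-SVP moves the barrier, counted from the separated molecules, by 0.3 kcal/mol: the two values count as about the same; both barriers are in electronic energy in the gas phase. Set against B3LYP-D3(BJ)/def2-SVP, ωB97X-D/def2-SVP//B3LYP-D3(BJ)/def2-SVP raises the barrier, counted from the separated molecules, by 2.8 kcal/mol; both barriers are in electronic energy in the gas phase.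

Last, where the step leads. The path ends on a reaction energy of -50.7 kcal/mol between the minima at the two ends of the path, in electronic energy at B3LYP-D3(BJ)/def2-SVP in the gas phase. It also shows a reaction energy of -55.3 kcal/mol between the minima at the two ends of the path, in electronic energy at ωB97M-V/def2-TZVP//B3LYP-D3(BJ)/def2-SVP in the gas phase. The two sides have a reaction energy of -61.4 kcal/mol between the separate, relaxed molecules of the two sides, in electronic energy at ωB97M-V/def2-TZVP//B3LYP-D3(BJ)/def2-SVP in the gas phase. The blind forecast of -35.0 kcal/mol for the reaction energy in electronic energy between the separate, relaxed molecules of the two sides at ωB97M-V/def2-TZVP//B3LYP-D3(BJ)/def2-SVP in the gas phase proved 26.4 kcal/mol too high.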